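Read from the left, the drawn reaction `CO/[CH:3]=[CH:7]/[CH:2]=[CH:4]/CCC/[CH:6]=[CH:8]/C(F)(F)F>>CO[C@@H:3]1[CH:7]=[CH:2][C@@H:4]2CCC[C@H:6]2[C@@H:8]1C(F)(F)F` carries a methoxy group on C3 and a trifluoromethyl group on C8. As drawn, from left to right, this step is an intramolecular Diels-Alder reaction. The reactant is one open chain with two separate unsaturated stretches. At its methoxy end stands a conjugated diene, with C3 and C7 joined by a double bond, C7 and C2 by a single bond, and C2 and C4 by a double bond. C3 bears one hydrogen beside its methoxy oxygen, and C7 and C2 each bear one hydrogen and no other substituent. C4, the other terminus of the diene, bears one hydrogen and a tether of three methylene groups in a row, which leads to C6. C6 and C8 share the remaining double bond: C6 bears one hydrogen and the tether, and C8 bears one hydrogen and the trifluoromethyl group. The tether links one terminus of the diene to one carbon of the separate double bond, and the two substituents stand on the opposite termini, C3 and C8.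

Two bonds form. C3-C8 forms between the carbon with the methoxy group and the carbon with the trifluoromethyl group, and C4-C6 forms between the two carbons that carry the tether. C3-C7 drops to a single bond, C2-C4 drops to a single bond, and C8-C6 drops to a single bond. C7-C2 rises to a double bond. The product has two new rings that share the new bond C4-C6: a six-membered carbocycle of C3, C7, C2, C4, C6 and C8, which holds the one double bond of the product, and a five-membered ring of C4, C6 and the three methylene groups. C3 and C8 are now neighbouring ring carbons, and each of C3, C4, C6 and C8 is drawn as a stereocentre with one hydrogen.

In this class one molecule passes through the saddle point; level, geometries and harmonic frequencies: B3LYP-D3(BJ)/def2-SVP; an ideal gas, 298.15 K, 1 atm; barriers count from the reactant at its lowest located minimum. Added here are the changes in zero-point energy and thermal enthalpy and the entropy term, which is minus the temperature times the change in entropy. In electronic energy 21.6 kcal/mol, in free energy 26.5 kcal/mol: this reaction's correction comes to +4.9 kcal/mol. By itself the entropy term is +5.6 kcal/mol: on one molecule's way to the saddle point, translation and nearly all rotation stay as they were. 338 reactions counted for the class: a median correction of +4.1 kcal/mol, four in five between +2.8 kcal/mol and +5.1 kcal/mol; here it lies inside that range. Among these reactions a correction of +4.1 kcal/mol brought the electronic barrier to the one in free energy, within a margin of 1.3 kcal/mol, in at least four cases in five. This reaction's own sum, 25.7 kcal/mol, misses the computed 26.5 kcal/mol by 0.8 kcal/mol: inside the margin.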